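I start with the two drawn partners, `CC[C:6](C)=[N+:9]=[N-:2]` and `C[C:8]#[C:4]C(F)(F)F`. C6 is the carbon end of the diazo group. It bears an ethyl group and a methyl group. N9 sits in the middle and N2 is the outer nitrogen. On the alkyne, C4 bears the trifluoromethyl group and C8 bears a methyl group.

Which bonds must change? C6-C4 forms and N2-C8 forms. That gives `CC[C@@:6]1(C)[N:9]=[N:2][C:8](C)=[C:4]1C(F)(F)F`, a five-membered ring as drawn. In it C6 has four different neighbours, so it is a stereocentre. At the saddle point the reacting atoms form a ring of five atoms.

Before any number I retell a blind forecast made from the structures alone. The forecaster reasoned that the two alkyl groups make C6 a stronger nucleophile. It reasoned that the trifluoromethyl group pulls electron density out of the triple bond. The forecaster thought this pairing should bring the barrier down. Against that, it expected a cost from the bending back of the alkyne substituents and from a carbon with three substituents approaching C4. For the reaction energy, the forecaster reasoned that pi bonds are traded for two new sigma bonds. It expected a strong release of energy, trimmed somewhat by the quaternary centre and by the neighbouring methyl and trifluoromethyl groups.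

Now I need an energy, and a convention comes with it: barriers are counted from the complex of the two partners; unless something else is named they are given in electronic energy, in the gas phase, at ωB97M-V/def2-TZVP//B3LYP-D3(BJ)/def2-SVP. On that footing I get a 13.1 kcal/mol barrier in electronic energy above the complex of the two partners at ωB97M-V/def2-TZVP//B3LYP-D3(BJ)/def2-SVP in the gas phase. As to the height of the saddle point, the blind forecast of 13.0 kcal/mol for the barrier in electronic energy above the complex of the two partners at ωB97M-V/def2-TZVP//B3LYP-D3(BJ)/def2-SVP in the gas phase came out 0.1 kcal/mol too low, which counts as a hit. The blind forecast of -54.0 kcal/mol for the reaction energy in electronic energy between the minima at the two ends of the path at ωB97M-V/def2-TZVP//B3LYP-D3(BJ)/def2-SVP in the gas phase came out 4.2 kcal/mol too high.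

The same saddle point has other numbers attached. I go through the kinds of energy one at a time. Zero-point energy is the opening correction: going from electronic energy to electronic energy with zero-point energy at B3LYP-D3(BJ)/def2-SVP in the gas phase moves the barrier, counted from the complex of the two partners, by 0.3 kcal/mol, which counts as about the same. The enthalpy of activation is the difference in enthalpy between the saddle point and the starting point, that is, the electronic energy plus zero-point and thermal terms. For this step, going from electronic energy to enthalpy at B3LYP-D3(BJ)/def2-SVP in the gas phase moves the barrier, counted from the complex of the two partners, by 0.8 kcal/mol, which counts as about the same. Free energy is my next stop, and going from electronic energy to free energy (harmonic, 1 atm) at B3LYP-D3(BJ)/def2-SVP in the gas phase raises the barrier, counted from the complex of the two partners, by 3.5 kcal/mol. I commit to that and look at the low modes. Treated after Grimme, they leave a 15.2 kcal/mol barrier in free energy (low modes after Grimme, 1 atm) above the complex of the two partners at ωB97M-V/def2-TZVP//B3LYP-D3(BJ)/def2-SVP in the gas phase. What remains is the standard state, where the calculation yields a 15.2 kcal/mol barrier in free energy (low modes after Grimme, 1 M) above the complex of the two partners at ωB97M-V/def2-TZVP//B3LYP-D3(BJ)/def2-SVP in the gas phase.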